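The bonds to make and break can all be found in the drawing: `FC(F)(F)[C:9]([CH:10]=[C:8]=[O:7])=[O:1].C1CC1[CH:2]=[O:3]>>FC(F)(F)[C:9]1=[CH:10][C:8](=[O:7])[O:3][C@H:2](C2CC2)[O:1]1`. As drawn, from left to right, this step is a [4+2] cycloaddition of an alpha-oxoketene with a carbonyl compound to a 1,3-dioxin-4-one.

Two bonds form, O1-C2 and C8-O3, and no atom loses its link to a bonded neighbour. O1-C9 drops to a single bond, C10-C8 drops to a single bond, and C2-O3 drops to a single bond. C9-C10 rises to a double bond.

On the left are two molecules. In the ketene, C8 is double-bonded to O7 and to C10. C10 carries one hydrogen and is joined to C9, a ketone carbon that holds O1 and the trifluoromethyl group. The partner is cyclopropanecarbaldehyde, in which C2 carries O3 as its carbonyl oxygen, one hydrogen and the cyclopropyl ring.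

On the right is a single molecule built on a six-membered ring. C2 is now bonded to both O1 and O3 as well as its hydrogen and cyclopropyl ring, and it is drawn as a stereocentre of one configuration. C8 is a carbonyl carbon, double-bonded to O7 and singly bonded to O3 and C10. C9 carries the trifluoromethyl group and is singly bonded to O1.

One set of geometries, optimised at B3LYP-D3(BJ)/def2-SVP, serves both levels; by reaction energy is meant the difference between the separate, relaxed molecules of the two sides; the comparison is of electronic energies in the gas phase. This step's reaction energy reads -24.5 kcal/mol at B3LYP/def2-SVP and -29.3 kcal/mol at B3LYP-D3(BJ)/def2-SVP; the shift is -4.8 kcal/mol. In this class, with 473 steps counted, the same change of level shifts the reaction energy by -6.1 kcal/mol in the median, by -7.6 kcal/mol to -4.3 kcal/mol in eight of ten; among those counted, this step lies inside that span. For a further step of this class, the estimate of the reaction energy at B3LYP-D3(BJ)/def2-SVP is the value at B3LYP/def2-SVP less 6.1 kcal/mol, usually to within 1.8 kcal/mol, that span's farthest reach from its median; the margin tells how well the one level can stand in for the other in this class, not how accurate either is. This step by the rule: -24.5 kcal/mol less 6.1 kcal/mol comes to -30.6 kcal/mol; the value computed at B3LYP-D3(BJ)/def2-SVP is -29.3 kcal/mol; the two values lie 1.3 kcal/mol apart, inside the margin.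

How often such an estimate holds was counted on some computed cases of the class; for further cases it may hold less often.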